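In `C/[CH:8]=[C:3](\O)[CH:2]=[O:4]>>C[CH:8]1[O:4][CH:2]=[C:3]1O`, a methyl group and one hydrogen sit on C8, a hydroxyl group sits on C3, and C2 is an aldehyde carbon with one hydrogen. A carbon-oxygen bond forms, a carbon-carbon single bond becomes a double bond, a carbon-carbon double bond becomes a single bond and a carbon-oxygen double bond becomes a single bond: this pattern the step shares with the other members of its class, steps that start from one molecule, all from a public data set, all recomputed at one level. Of a structure only the changing bonds, and which of them have an atom in common, decide on membership; 8 non-hydrogen atoms is the largest member's size.

The reactant is an open-chain unsaturated aldehyde of four carbons: the methyl carbon, C8, C3 and C2 stand in a row, with O4 at the end of the chain on C2. C3 is an enol carbon: it bears the hydroxyl group and shares a double bond with C8. Along the chain, C8 stands three bonds from O4. The step joins these two atoms directly, and C8-O4 is the new bond. C3-C8 drops to a single bond. C3-C2 rises to a double bond. C2-O4 drops to a single bond. At the saddle point, the reacting atoms C8, C3, C2 and O4 form a ring of four atoms. The product `C[CH:8]1[O:4][CH:2]=[C:3]1O` is a four-membered ring of three carbons and one oxygen. In it, O4 is an ether oxygen bonded to both C2 and C8, C8 is a saturated carbon bearing the methyl group and one hydrogen, and C2 and C3 are the alkene carbons.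

Measured from the minimum at the reactant end of the path, the two barriers share one level, B3LYP-D3(BJ)/def2-SVP in the gas phase, which also gave geometries and harmonic frequencies; in this class one molecule passes through the saddle point. Zero-point energy is what a molecule's vibrations keep at absolute zero; a barrier takes in its change from starting point to saddle point. A correction of -1.0 kcal/mol leads from this step's barrier of 56.8 kcal/mol in electronic energy to 55.8 kcal/mol with zero-point energy. Four in five of 108 counted steps of the class show a correction from -1.6 kcal/mol to -0.3 kcal/mol, median -0.9 kcal/mol; this step's correction lies inside that range. The rule to carry over: electronic barrier less 0.9 kcal/mol gives the barrier with zero-point energy, within 0.7 kcal/mol for at least four in five counted steps. Checked on this step itself: 55.9 kcal/mol from the rule, 55.8 kcal/mol from the calculation, a distance of 0.1 kcal/mol, inside the margin.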